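Student: If a paper quotes a barrier for this fragmentation, how much does that number depend on the level at which it was evaluated?

Tutor: Let us begin with the molecule as drawn, `C#[C:9][C:7](=C)[N:1]=[CH2:2]`. C7 is the centre of things. It carries an ethynyl group through C9, a terminal methylene group through a double bond, and the nitrogen N1. N1 in turn is doubly bonded to C2, a methylene end, and H2 is one of the hydrogens on C2. The products are `C=[C:7]=[N+:1]=[CH-:2]` and `C#[CH:9]`. Read the two sides against each other and the changes are plain. C7-C9 breaks, so the ethynyl group leaves C7. C2-H2 breaks, and C9-H2 forms, so the departing group takes that hydrogen along and becomes ethyne. What remains is a chain of cumulated double bonds that is drawn with a positive formal charge on N1 and a negative one on C2. At the saddle point the reacting atoms H2, C2, N1, C7 and C9 form a ring of five atoms.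

The geometries of the saddle point and of the minima on both sides were optimised at B3LYP-D3(BJ)/def2-SVP, and every other level is a single point on them. A word on conventions comes next: unless something else is named, an energy here is an electronic energy at B3LYP-D3(BJ)/def2-SVP in the gas phase, and a barrier is counted from the minimum at the reactant end of the path.

What is open, then? How does the barrier respond when the dispersion term is left out? What does each of the two levels with the triple-zeta basis set do to it? And how high is the barrier at each level?

The dispersion term is the place to start: at B3LYP-D3(BJ)/def2-SVP, in electronic energy, the D3(BJ) dispersion term moves the barrier, counted from the minimum at the reactant end of the path, by 0.0 kcal/mol, which counts as about the same. Going on to the next level, the calculation finds that in electronic energy in the gas phase, the change from B3LYP-D3(BJ)/def2-SVP to M06-2X/def2-TZVP//B3LYP-D3(BJ)/def2-SVP raises the barrier, counted from the minimum at the reactant end of the path, by 5.9 kcal/mol. For the remaining level it finds that in electronic energy in the gas phase, the change from B3LYP-D3(BJ)/def2-SVP to ωB97M-V/def2-TZVP//B3LYP-D3(BJ)/def2-SVP raises the barrier, counted from the minimum at the reactant end of the path, by 7.1 kcal/mol.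

Now the barriers themselves, which answer your question for this saddle point. The calculation gives that, on the geometries optimised at B3LYP-D3(BJ)/def2-SVP, the saddle point's and those of the minima on both sides, the barrier in electronic energy above the minimum at the reactant end of the path in the gas phase comes to 75.8 kcal/mol at B3LYP-D3(BJ)/def2-SVP, 75.8 kcal/mol at B3LYP/def2-SVP, 81.7 kcal/mol at M06-2X/def2-TZVP and 82.9 kcal/mol at ωB97M-V/def2-TZVP.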